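I start from what has to change in `COC(=O)CC[N:7](C)C.C[CH2:9][F:4]>>COC(=O)CC[N+:7](C)(C)[CH2:9]C.[F-:4]`: N7-C9 forms and C9-F4 breaks. That is two bonds, one to make and one to break, and both meet at C9.

The step drawn here, read from left to right, is a Menshutkin reaction (an amine with an alkyl halide).

Now I read the partners one at a time. In `COC(=O)CC[N:7](C)C`, N7 carries two methyl groups and a chain of two methylene carbons. That chain ends in the ester group. N7 has three carbon neighbours here and no formal charge. In `C[CH2:9][F:4]`, C9 is a methylene carbon bearing a methyl group and F4. This molecule is neutral too.

I turn to the other side. In `COC(=O)CC[N+:7](C)(C)[CH2:9]C`, N7 has four carbon neighbours and a formal positive charge, and C9 is one of them. C9 keeps its methyl group and its two hydrogens, and N7 stands where F4 stood. F4 is alone as `[F-:4]`, with a formal negative charge. Two neutral molecules go in, and a cation and an anion come out, so this step creates the charges. The ester group stays as drawn. None of its bonds is on my list.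

The path has a single stage. I have three things to settle: where the saddle point lies, how high it stands, and what the two bonds look like along the way. I fix the terms now. For the energies, the level is B3LYP-D3(BJ)/ma-def2-SVP (with p functions on hydrogen) in a conductor-like polarizable continuum model of acetonitrile and the energies are given in electronic energy, unless something else is named; a barrier is counted from the complex of the two partners; the geometries were optimised in that medium too. For the bonds, by bond order is meant the Wiberg bond order in the IAO basis.

Where does the transition state lie? The transition state comes at 46% of the stretch of the path in which the bonds change. That gives me a place on the way. How far have the bond changes come there? Judged by how far the bond changes have come at the transition state, 49% on average (under 40% early, over 60% late), the transition state is central; the per cent of the stretch says where it lies on the way, which is another measure.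

How high is that saddle point? The calculation finds a 21.8 kcal/mol barrier in electronic energy above the complex of the two partners at B3LYP-D3(BJ)/ma-def2-SVP (with p functions on hydrogen) in a conductor-like polarizable continuum model of acetonitrile. Beside it stands a 27.9 kcal/mol barrier in electronic energy above the complex of the two partners at ωB97M-V/def2-TZVP//B3LYP-D3(BJ)/ma-def2-SVP (with p functions on hydrogen) in a conductor-like polarizable continuum model of acetonitrile.

I move on along the path and watch N7-C9 and C9-F4, the two bonds at C9. At 51% of the stretch of the path in which the bonds change the electronic energy at B3LYP-D3(BJ)/ma-def2-SVP (with p functions on hydrogen) in a conductor-like polarizable continuum model of acetonitrile is 21.5 kcal/mol above the complex of the two partners, with N7-C9 at 2.09 Å (bond order 0.43), C9-F4 at 1.99 Å (0.30).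

Then I go to the stretch's closing part and keep my eyes on the same two bonds, N7-C9 and C9-F4. At 97% of that stretch the energy is 3.9 kcal/mol, with N7-C9 at 1.63 Å (bond order 0.84), C9-F4 at 2.44 Å (0.04). At 97% of that stretch the path is not yet at its end: the energy there lies 8.7 kcal/mol above the minimum at the product end of the path. The step has a -4.8 kcal/mol reaction energy in electronic energy between the minima at the two ends of the path at B3LYP-D3(BJ)/ma-def2-SVP (with p functions on hydrogen) in a conductor-like polarizable continuum model of acetonitrile.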